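`[N-:2]=[N+:9]=[O:7].CC(C)(C)[CH:5]=[CH2:4]>>CC(C)(C)[C@H:5]1[O:7][N:9]=[N:2][CH2:4]1`

`[N-:2]=[N+:9]=[O:7].CC(C)(C)OC(=O)[CH:5]=[CH2:4]>>CC(C)(C)OC(=O)[C@H:5]1[O:7][N:9]=[N:2][CH2:4]1`

Taken from left to right as drawn, each of the two reactions is a 1,3-dipolar cycloaddition of nitrous oxide to an alkene.

Swap one group and one drawing becomes the other: the tert-butyl member carries a tert-butyl group on C5, and the tert-butoxycarbonyl member carries a tert-butoxycarbonyl group on that same carbon. On the left-hand side of each reaction stand two separate molecules. One is nitrous oxide, a chain of three atoms with N9 in the middle, N2 at one end and O7 at the other; N2 and N9 carry formal charges. The other is the alkene, with its double bond between C5 and its methylene end, C4. On the right-hand side stands one uncharged molecule, a five-membered ring running C5, O7, N9, N2, C4 and back to C5. Two bonds form, and both are new to the right-hand side: O7-C5 and N2-C4. The double bonds of the left-hand side are gone at two places: C5-C4 drops to a single bond, and O7-N9 drops to a single bond. On both sides the changed group stands directly on C5, an atom whose bonds change, joined through its own central carbon in the tert-butyl member and through its carbonyl carbon in the tert-butoxycarbonyl member; the remainder of each group lies beyond that carbon.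

One definition serves both members: right-hand side less left-hand side, taken between the separate, relaxed molecules of the two sides; lower means more negative or less positive, and a lower member is named only where the two differ by more than 1.0 kcal/mol; the level B3LYP-D3(BJ)/def2-SVP and electronic energy are common to the four reaction energies; structures are not part of the comparison: reactants and products are the gas-phase ones in both media.

In the gas phase the tert-butyl member shows a reaction energy of -10.6 kcal/mol, the tert-butoxycarbonyl member one of -4.5 kcal/mol; the tert-butyl member's reaction energy is the lower of the two, by 6.1 kcal/mol.

The tert-butyl member has a reaction energy of -13.4 kcal/mol in a conductor-like polarizable continuum model of acetonitrile, the tert-butoxycarbonyl member one of -6.3 kcal/mol: the tert-butyl member is lower in reaction energy by 7.1 kcal/mol.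

The tert-butoxycarbonyl member's reaction energy less the tert-butyl member's equals the energy of an exchange on paper, in which the tert-butoxycarbonyl member's reaction runs forwards and the tert-butyl member's backwards.

The tert-butyl member's reaction energy shifts by -2.8 kcal/mol between the gas phase and the conductor-like model of acetonitrile; the tert-butoxycarbonyl member's shifts by -1.8 kcal/mol; the difference was +6.1 kcal/mol and becomes +7.1 kcal/mol: a change of 1.0 kcal/mol.

For 242 counted pairs from 211 reactions of the class, signs aside, the median is 1.8 kcal/mol for a reaction energy's shift and 0.6 kcal/mol for a difference's change, and 1.3 kcal/mol bounds the change in eight pairs out of ten; ranking is possible in the gas phase for 177 pairs: in the conductor-like model of acetonitrile the ranking comes out the same in 161, opposite in 1, too close to call in 15; this pair was itself counted for the class.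

In the case of one more pair from this class, the difference in the gas phase is kept as the estimate in the conductor-like model of acetonitrile, with 1.3 kcal/mol either way covering eight cases out of ten; the lower member stays the lower in 161 of 177 pairs that can be ranked; single reaction energies are shifted at least twice as much, 1.8 kcal/mol against 0.6 kcal/mol in the median; the 1.3 kcal/mol reflects how the differences scatter, not how accurate the continuum model is.

Carried over unchanged, this pair's difference would be off by 1.0 kcal/mol, within the 1.3 kcal/mol allowed; the ranking is the same both times: the tert-butyl member lies lower in the gas phase and in the conductor-like model of acetonitrile.

How often such an estimate holds was counted on some computed cases of the class; for further cases it may hold less often.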